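Across this step every bond stays in place, each atom keeps its partners from start to end, and the drawing of the end repeats the drawing of the start; the rings alone alter their mutual orientation. The case sets `[c:8]1([n:6](-[c:7]2[c:2](ccc(F)[cH:5]2)F)[n:3]cc1C(Nc1ccccc1)=O)[CH3:1]`, molecule A, beside `C1(=O)c2c(cc(-c3[c:17]([CH3:10])[c:15](-[c:13]4[c:11]([F:9])cc(c[cH:14]4)F)[n:16]o3)cc2)CN1C(C)C`, molecule B. Energies and structures are those of OrbMol v2, a neural network potential. In molecule A a pyrazole ring, carrying a methyl group and a phenyl amide, is joined through its ring nitrogen N6 to C7 of a benzene ring with fluorine substituents. In molecule B an isoxazole ring, carrying a methyl group and an isoindolinone with an isopropyl group on its nitrogen, is joined through its ring carbon C15 to C13 of a benzene ring with fluorine substituents. In each the step is a biaryl-type turn through the plane. Next to the axis of molecule A, C2 bears a fluorine, C5 bears a hydrogen, C8 bears a methyl group and N3 is bare. Next to the axis of molecule B, N16 is bare, C17 bears a methyl group, C14 bears a hydrogen and C11 bears a fluorine. The neighbours form the same set at both axes. What differs at the moving part is the atom the axis starts from, a ring nitrogen in molecule A and a ring carbon in molecule B, together with the partner of the bare nitrogen: N3 is bonded to a ring carbon bearing hydrogen, whereas N16 is bonded to the ring oxygen. The remaining fluorine also sits elsewhere, on the ring carbon bonded to C5 in molecule A and on the ring carbon opposite C13 in molecule B.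

Which neighbours meet when the rings pass through the plane? At the transition state C8 of molecule A faces C5 and N3 faces C2. At the transition state the twist of one ring against the other of molecule A comes to 3°; it is about 50° in the first minimum and about 70° in the second minimum. On the edge where C8 of molecule A faces C5, the closest contact at the saddle point is H1···H5 at 2.00 Å. Barriers count from the starting minimum, as gas-phase electronic energy. The path crosses a saddle point 10.6 kcal/mol above the start for molecule A. Each barrier comes from one starting conformer only. Counted from the start, the final form of molecule A is 2.2 kcal/mol higher.

Molecule B goes through the same sequence of events at its carbon-to-carbon axis. Going through the plane brings C17 of molecule B past C14 and N16 past C11. The twist about C15-C13 of molecule B goes from about 45° in the first minimum to 5° at the transition state and to about 55° in the second minimum. The dihedral angle C17-C15-C13-C11 of molecule B is -175° at the transition state. Where C17 of molecule B passes C14, H10···H14 closes to 2.07 Å at the saddle point, and where N16 of molecule B passes C11, N16···F9 closes to 2.61 Å at the saddle. At the transition state C15-C13 of molecule B comes to 1.48 Å; it is 1.47 Å in the first minimum and 1.47 Å in the second minimum. The angle C15-C13-C14 of molecule B keeps the value 121° from start to end. The potential was fitted to ωB97M-V in def2-TZVPD. On this surface the path climbs to a saddle point 5.4 kcal/mol above the start for molecule B. Counted from the start, the final form of molecule B is 1.8 kcal/mol higher. Each molecule has a single computed transition state here, and others may exist. The same path also holds a barrier of 3.6 kcal/mol for the way back of molecule B.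

Which of the two axes demands more energy to cross? Molecule A has the higher barrier, 5.2 kcal/mol above that of molecule B. The comparison pairs an axis leaving a ring nitrogen with an axis leaving a ring carbon, on rings that carry different remote groups. These are different molecules, so a gap in barrier need not come from the axis alone.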